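The drawn reaction, `O=c1o[cH:8][cH:7][cH:9][cH:3]1.CN(C)/[CH:6]=[CH:2]/C#N>>CN(C)[C@H:6]1[C@H:3]2C(=O)O[C@H:8]([CH:7]=[CH:9]2)[C@@H:2]1C#N`, places the ring oxygen on C8, the lactone carbonyl carbon on C3, a dimethylamino group on C6 and a cyano group on C2. The step drawn here, read from left to right, is a Diels-Alder reaction of a 2-pyrone with an alkene. The pyrone `O=c1[cH:3][cH:9][cH:7][cH:8]o1` is a six-membered ring whose diene unit runs from C3 through C9 and C7 to C8, and each of these four carbons carries one hydrogen. In the alkene `CN(C)/[CH:6]=[CH:2]/C#N`, C6 and C2 likewise carry one hydrogen each. Two bonds form, C3-C6 and C8-C2. C6-C2 drops to a single bond, as do C3-C9 and C7-C8, while C9-C7 rises to a double bond. The product `CN(C)[C@@H:6]1[C@@H:2](C#N)[C@H:8]2[CH:7]=[CH:9][C@@H:3]1C(=O)O2` is a bicyclic lactone with a new six-membered carbocycle: C3 and C8 are its bridgeheads, linked by three bridges of two atoms each, namely the carbonyl carbon with the ring oxygen, the alkene C9-C7, and the amino- and cyano-bearing C6-C2. Geometries from B3LYP-D3(BJ)/def2-SVP; on them electronic energies in the gas phase, barriers from the separated molecules. At M06-2X/def2-TZVP this step's barrier is 17.6 kcal/mol, at ωB97M-V/def2-TZVP 17.9 kcal/mol: a move by +0.3 kcal/mol. Over 180 steps of the class, computed alike, that change has a median of +0.1 kcal/mol; its middle eight tenths run from -0.3 kcal/mol to +0.4 kcal/mol: this step lies inside that span. A small median move, +0.1 kcal/mol: the allowance is what to mind; for a next step computed alike expect the barrier at ωB97M-V/def2-TZVP within 0.4 kcal/mol of its barrier at M06-2X/def2-TZVP plus the class's median: of the steps counted, eight of ten or more bear that out. If nothing is added, this step's barrier at M06-2X/def2-TZVP is 0.3 kcal/mol off the one at ωB97M-V/def2-TZVP; the sum with the median, 17.7 kcal/mol, is 0.2 kcal/mol off, within the allowance. This step does not belong to the 180 steps counted.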